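`O=[C:5]=[CH:7]F.FC(F)(F)[CH:3]=[O:2]`

Two bonds have to form: C7-C3 and C5-O2. C7-C5 drops to a single bond, and C3-O2 drops to a single bond too. Written out, the step is `O=[C:5]=[CH:7]F.FC(F)(F)[CH:3]=[O:2]>>O=[C:5]1[C@@H:7](F)[C@@H:3](C(F)(F)F)[O:2]1`. The second molecule is `[O:2]=[CH:3]C(F)(F)F`, with its trifluoromethyl group on C3. The two molecules close to a four-membered ring, `O=C1O[C@H](C(F)(F)F)[C@@H]1F`.

Now the one change. In the fluoro member C7 carries fluorine, in `O=[C:5]=[CH:7]F`. In the chloro member C7 carries chlorine, in `O=[C:5]=[CH:7]Cl`. The two reactions differ in this group alone. It sits directly on a reacting atom: C7 is one end of the new bond C7-C3.

I write down what I have to find out. How far apart do the two barriers lie? How far has each new bond come at the transition state? What charge sits on C7, C5 and O2? Where does each step end?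

I take the barrier now. What follows is electronic energy at ωB97M-V/def2-TZVP on geometries from B3LYP-D3(BJ)/def2-SVP in the gas phase wherever nothing else is named, with each barrier counted from the separated molecules. In the calculation, going from the fluoro member to the chloro member raises the barrier in electronic energy above the separated molecules at ωB97M-V/def2-TZVP//B3LYP-D3(BJ)/def2-SVP in the gas phase by 4.5 kcal/mol, from 11.7 kcal/mol to 16.2 kcal/mol. Beside that I set a second pair of barriers: the barrier in electronic energy above the separated molecules at B3LYP-D3(BJ)/def2-SVP in the gas phase for the chloro member, 12.4 kcal/mol, is higher than that for the fluoro member, 8.1 kcal/mol.

Next I go inside the two transition states. Bond orders are Wiberg bond orders in the IAO basis and charges are IAO charges, at B3LYP-D3(BJ)/def2-SVP. The transition state is early in both members. The group stands on C7. The bond to ask about next is C7-C3. How far has it come? The share of its change in bond order that C7-C3 has made at the transition state of the fluoro member, 30%, is smaller than that at the transition state of the chloro member, 36%.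

Then C5-O2, the other new bond. C5 is the neighbour of C7, and O2 comes from the second molecule. Does this bond differ between the members? The two members are about the same in the share of its change in bond order that C5-O2 has made and the charge on C3, all at the transition state. I leave those two there and move on.

I follow both members on to the closed ring: the reaction energy in electronic energy between the separate, relaxed molecules of the two sides at ωB97M-V/def2-TZVP//B3LYP-D3(BJ)/def2-SVP in the gas phase for the chloro member, -40.4 kcal/mol, is higher than that for the fluoro member, -48.0 kcal/mol.

Back at the transition states, I read the charges on the reacting atoms. I begin with C7, the atom that holds the group. The charge on C7 at the transition state of the fluoro member, -0.03 e, is more positive than that at the transition state of the chloro member, -0.32 e. Across the new carbon-oxygen bond stands O2: the charge on O2 at the transition state of the fluoro member, -0.42 e, is more positive than that at the transition state of the chloro member, -0.45 e. That leaves C5, the carbon that takes on O2: the charge on C5 at the transition state of the chloro member, 0.49 e, is more positive than that at the transition state of the fluoro member, 0.45 e.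

Does the charge on C5 go with the barrier in this pair?

In this pair the lower barrier in electronic energy above the separated molecules at ωB97M-V/def2-TZVP//B3LYP-D3(BJ)/def2-SVP in the gas phase goes with the less positive charge on C5 at the transition state.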